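I start with the drawn reactant, `C=C(C)[C@@H:8]1[CH:5]=[CH:1][CH:4]=[CH:2]C1`. C8 carries the isopropenyl group and H8. C8 is bonded to C5, one end of the ring diene, and C2 is the other end of that diene. The chain therefore runs from C8 over C5, C1 and C4 to C2. In the product, `C=C(C)[C:8]1=[CH:5][CH:1]=[CH:4][CH2:2]C1`, the former H8 sits on C2. So H8-C8 breaks and H8-C2 forms. C8-C5 rises to a double bond. C5-C1 drops to a single bond. C1-C4 rises to a double bond. C4-C2 drops to a single bond. The isopropenyl group stays on C8 throughout.

How high is the climb? The forecaster reasoned that the ring should keep the two ends of the chain close. It reasoned that the old bond to hydrogen would have to stretch while the new one was only partly made. The isopropenyl group was expected to stabilise the character building on C8 and to ease the climb. For the reaction energy, the forecaster reasoned that the product would gain conjugation between the isopropenyl group and the ring diene. It also expected a gain from the double bond moving to a carbon with an added substituent.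

I fix the convention now: unless something else is named, an energy here is an electronic energy at ωB97M-V/def2-TZVP on geometries from B3LYP-D3(BJ)/def2-SVP in the gas phase, and a barrier is counted from the reactant at its lowest located minimum. For the saddle point I get a 41.9 kcal/mol barrier in electronic energy above the reactant at its lowest located minimum at ωB97M-V/def2-TZVP//B3LYP-D3(BJ)/def2-SVP in the gas phase. The blind forecast of 36.0 kcal/mol for the barrier in electronic energy above the reactant at its lowest located minimum at ωB97M-V/def2-TZVP//B3LYP-D3(BJ)/def2-SVP in the gas phase came out 5.9 kcal/mol too low. On the balance of the two sides, the blind forecast of -5.0 kcal/mol for the reaction energy in electronic energy between the separate, relaxed molecules of the two sides at ωB97M-V/def2-TZVP//B3LYP-D3(BJ)/def2-SVP in the gas phase came out 0.1 kcal/mol too low, which counts as a hit.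

Next, the kind of energy. Zero-point energy comes in: going from electronic energy to electronic energy with zero-point energy at B3LYP-D3(BJ)/def2-SVP in the gas phase lowers the barrier, counted from the reactant at its lowest located minimum, by 3.7 kcal/mol. For enthalpy, going from electronic energy to enthalpy at B3LYP-D3(BJ)/def2-SVP in the gas phase lowers the barrier, counted from the reactant at its lowest located minimum, by 3.9 kcal/mol. The free energy follows as a 38.2 kcal/mol barrier in free energy (harmonic, 1 atm) above the reactant at its lowest located minimum at ωB97M-V/def2-TZVP//B3LYP-D3(BJ)/def2-SVP in the gas phase. The standard state of a free energy for a dissolved species is a fixed concentration of one mole per litre, in place of a fixed gas pressure. With that state and the low modes treated, the calculation has a 38.3 kcal/mol barrier in free energy (low modes after Grimme, 1 M) above the reactant at its lowest located minimum at ωB97M-V/def2-TZVP//B3LYP-D3(BJ)/def2-SVP in the gas phase.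

Now I keep the geometries and change the level: the barrier in electronic energy above the reactant at its lowest located minimum in the gas phase, always with the saddle point and the minima on both sides as optimised at B3LYP-D3(BJ)/def2-SVP, comes to 39.9 kcal/mol at B3LYP-D3(BJ)/def2-SVP, 40.6 kcal/mol at B3LYP-D3(BJ)/def2-TZVP, 38.0 kcal/mol at PBE0-D3(BJ)/def2-SVP, 42.4 kcal/mol at ωB97X-D/def2-TZVP and 41.9 kcal/mol at ωB97M-V/def2-TZVP. One shift: set against B3LYP-D3(BJ)/def2-SVP, B3LYP-D3(BJ)/def2-TZVP//B3LYP-D3(BJ)/def2-SVP moves the barrier, counted from the reactant at its lowest located minimum, by 0.7 kcal/mol, which counts as about the same, both in electronic energy in the gas phase. Another: set against B3LYP-D3(BJ)/def2-SVP, PBE0-D3(BJ)/def2-SVP//B3LYP-D3(BJ)/def2-SVP lowers the barrier, counted from the reactant at its lowest located minimum, by 2.0 kcal/mol, both in electronic energy in the gas phase. Finally, set against B3LYP-D3(BJ)/def2-SVP, ωB97X-D/def2-TZVP//B3LYP-D3(BJ)/def2-SVP raises the barrier, counted from the reactant at its lowest located minimum, by 2.5 kcal/mol, both in electronic energy in the gas phase.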